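Here is the step: `CC([CH:8]=[O:7])[NH:2][NH2:6]>>[H]/[N:6]=[N:2]/C(C)[CH2:8][OH:7]`. What happens along it, and how high is the climb?

Good question, and the drawing already tells us a lot, so let us read it slowly. On the left stands `CC([CH:8]=[O:7])[NH:2][NH2:6]`. Its central carbon carries four things: an aldehyde group, a hydrazine group, a methyl group and one hydrogen. C8 is the aldehyde carbon, double-bonded to O7. N2 is the nitrogen attached to the central carbon; it carries one hydrogen, H2, and a single bond to N6. N6 is the terminal nitrogen and carries two hydrogens, H6 among them. So C8 and N2 are both joined directly to the central carbon.

On the right stands `[H]/[N:6]=[N:2]/C(C)[CH2:8][OH:7]`. There C8 is a methylene carbon carrying the former H2, O7 carries the former H6 as an alcohol group, and N2 and N6 are doubly bonded. Read as a list of changes, two bonds form, C8-H2 and O7-H6. Two bonds break, N2-H2 and N6-H6. N2-N6 rises to a double bond and C8-O7 drops to a single bond. Both hydrogens end up on the former aldehyde group, H2 on its carbon and H6 on its oxygen. At the transition state the reacting atoms form a ring of six atoms: C8, H2, N2, N6, H6 and O7.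

What would one expect from these structures alone? Here is how a forecaster reasoned, with no number in hand. The forecaster reasoned that H6 would reach O7 along a comfortable, nearly straight bridge. It reasoned that O7 would accept this hydrogen readily as a basic oxygen. The forecaster argued that H2 would have to cross to C8 along a badly bent bridge, and that C8 would be a poor acceptor. It concluded that the transfer of H6 would run ahead, with N6-H6 changing before C8-H2. The forecaster pictured a path that would run in two stages, with the transfer of H2 as the costly second event. The forecaster reasoned that the bent bridge would make the barrier high, and that the nitrogen pair would gain only a double bond for the two hydrogens lost. The forecaster expected the transition state to sit near the middle of the path because the difficult bond change would come late.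

Now we walk the path from the reactant end, and we need two conventions for that. Energies are given in electronic energy at B3LYP-D3(BJ)/def2-SVP in the gas phase, unless something else is named, and a barrier is counted from the minimum at the reactant end of the path. Bond orders are Wiberg bond orders in the IAO basis and charges are IAO charges.

The place to visit is the top of the climb, so where does the transition state lie? The transition state lies at 49% of the stretch of the path in which the bonds change. The blind forecast that the transition state would be central holds: judged by how far the bond changes have come, the transition state is central.

Stop there and look at the four bonds to H2 and H6, each with its length and its bond order. At 49% of the stretch of the path in which the bonds change the electronic energy at B3LYP-D3(BJ)/def2-SVP in the gas phase is 53.4 kcal/mol above the minimum at the reactant end of the path, with C8-H2 at 1.33 Å (bond order 0.54), O7-H6 at 1.62 Å (0.16), N2-H2 at 1.58 Å (0.32), N6-H6 at 1.08 Å (0.73). Read the pair around H2 side by side, then the pair around H6.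

How high is that top? The calculation arrives at a barrier in electronic energy above the minimum at the reactant end of the path at B3LYP-D3(BJ)/def2-SVP in the gas phase that comes to 53.4 kcal/mol. Beside it stands a barrier in electronic energy above the minimum at the reactant end of the path at ωB97M-V/def2-TZVP//B3LYP-D3(BJ)/def2-SVP in the gas phase that comes to 60.4 kcal/mol. On the size of the climb, the blind forecast of 42.0 kcal/mol for the barrier in electronic energy above the minimum at the reactant end of the path at B3LYP-D3(BJ)/def2-SVP in the gas phase lies 11.4 kcal/mol under the calculated value.

Do the bonds change together or one after the other? Follow H2 along the stretch: N2-H2 is half changed at 43% of the stretch of the path in which the bonds change, and C8-H2 is half changed at 46% of that stretch. Along the path N2-H2 and C8-H2 change together. Now follow H6: N6-H6 is half changed at 75% of the stretch of the path in which the bonds change, and O7-H6 is half changed at 75% of that stretch. Along the path N6-H6 lags behind N2-H2. On the sequence of the two transfers, the blind forecast that N6-H6 would change before C8-H2 along the path does not hold: along the path N6-H6 lags behind C8-H2. The forecast that the path would run in two stages does not hold: the path runs in one stage.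

The next stop puts H6 at the centre of attention, with its old partner N6 and its new partner O7. At 76% of the stretch of the path in which the bonds change the electronic energy at B3LYP-D3(BJ)/def2-SVP in the gas phase is 38.6 kcal/mol above the minimum at the reactant end of the path, with C8-H2 at 1.14 Å (bond order 0.86), O7-H6 at 1.31 Å (0.42), N2-H2 at 1.99 Å (0.04), N6-H6 at 1.27 Å (0.47). The point at 76% of that stretch is not the path's end: its energy stands 32.7 kcal/mol above the minimum at the product end of the path. The step has a reaction energy in electronic energy between the minima at the two ends of the path at B3LYP-D3(BJ)/def2-SVP in the gas phase that comes to 5.9 kcal/mol.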